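On seeing `Cl/[C:5]([CH3:7])=[CH:6]/[CH:3]=[O:8]>>Cl[C:5](=[CH2:7])/[CH:6]=[CH:3]\[OH:8]`, the forecaster pictured a cyclic passage of H7 from the methyl carbon C7 to the carbonyl oxygen O8.

The step drawn here, read from left to right, is a [1,5] sigmatropic shift of hydrogen from a methyl group, cis to the carbonyl group, to the oxygen of an enone or enal, giving a dienol.

What do the structures themselves fix? C5 carries the chlorine and the methyl carbon C7, and a double bond joins it to C6. C6 is bonded to C3, the aldehyde carbon, and C3 is double-bonded to O8. H7-C7 breaks and H7-O8 forms. C7-C5 rises to a double bond and C6-C3 rises to a double bond. C5-C6 drops to a single bond and C3-O8 drops to a single bond. The chlorine stays on C5 from start to finish, and O8 ends as the oxygen of a hydroxyl group.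

How high should the barrier be? The forecaster argued that a carbonyl oxygen as the acceptor should give a lower barrier than an all-carbon framework would. It reasoned that the oxygen lone pair and the polarity of the carbon-oxygen bond should ease the way for the shifting hydrogen. The forecaster thought that the strong carbon-hydrogen bond of the methyl group would still make the climb costly. From these two considerations the forecaster inferred a definite height for the barrier.

What should the transition state look like? The forecaster reasoned that the product would be less stable than the reactant, since a carbon-oxygen double bond would be traded for a carbon-carbon double bond. It argued that an uphill step should have a saddle point resembling the product. The forecaster concluded that the transition state would be late.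

And the two bonds to the moving hydrogen? The forecaster expected H7-C7 to be stretched well beyond its normal length. It expected H7-O8 to be fairly short already.

The height of the pass comes next. Here the level is ωB97M-V/def2-TZVP//B3LYP-D3(BJ)/def2-SVP in the gas phase, energies are told in electronic energy and a barrier is measured from the reactant at its lowest located minimum, save where something else is named. Over the climb the calculation gives a barrier of 29.5 kcal/mol above the reactant at its lowest located minimum, in electronic energy at ωB97M-V/def2-TZVP//B3LYP-D3(BJ)/def2-SVP in the gas phase. The blind forecast of 33.0 kcal/mol for the barrier in electronic energy above the reactant at its lowest located minimum at ωB97M-V/def2-TZVP//B3LYP-D3(BJ)/def2-SVP in the gas phase was 3.5 kcal/mol too high.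

What separates the two ends of the step in energy? The step closes with a reaction energy that comes to 8.7 kcal/mol between the reactant and the product, each at its lowest located minimum, in electronic energy at ωB97M-V/def2-TZVP//B3LYP-D3(BJ)/def2-SVP in the gas phase.

How long are the bonds to the moving hydrogen? On the carbon side, the optimised structures have H7-C7 measuring 1.10 Å at the reactant end of the path and H7-C7 measuring 1.41 Å at the transition state. The forecast of 1.40 Å for H7-C7 was 0.01 Å too short, which counts as a hit.

The oxygen side remains. The saddle point has H7-O8 measuring 1.24 Å. The forecast of 1.25 Å for H7-O8 was 0.01 Å too long, which counts as a hit. Beside it stands H7-O8 measuring 0.97 Å at the product end of the path.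

What has become of the chain of heavy atoms between C7 and O8? By bond order is meant the Wiberg bond order in the IAO basis, by charge the IAO charge, at B3LYP-D3(BJ)/def2-SVP. The two bonds to the hydrogen carry a bond order of 0.43 for H7-O8 at the transition state and a bond order of 0.42 for H7-C7. The carbon end of the chain has a bond order of 1.38 for C7-C5 and a bond order of 1.37 for C5-C6. The oxygen end has a bond order of 1.39 for C6-C3 and a bond order of 1.45 for C3-O8.

Where does the charge stand on the three atoms of the transfer? The moving atom appears as H7 with a charge of 0.15 e at the reactant end of the path and H7 with a charge of 0.27 e at the transition state. The carbon it leaves appears as C7 with a charge of -0.41 e at the reactant end of the path and C7 with a charge of -0.46 e at the transition state. The oxygen it reaches appears as O8 with a charge of -0.39 e at the reactant end of the path and O8 with a charge of -0.41 e at the transition state.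

How far has each bond to the hydrogen come? H7-O8 has made 52% of its change in bond order, and H7-C7 has made 57% of its change in bond order. H7-C7 and H7-O8 are about equally far along at the transition state. Along the path the bonds change in one stage. On average the two forming and breaking bonds stand at 54% of their change in bond order at the transition state.

Now the position of the transition state on the path. The blind forecast that the transition state would be late does not hold: the saddle point is central.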